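Begin with what the forecaster could see, and what it could not. You get the same view: the structures, the bonds that change, the level and the medium. No number from the calculation was in front of it. Here is the step: `CO[C:4](=[CH2:1])[O:7][CH2:9][C:5]#[C:8]c1cccc(Cl)c1>>CO[C:4]([CH2:1][C:8](c1cccc(Cl)c1)=[C:5]=[CH2:9])=[O:7]`. The step drawn here, read from left to right, is a propargyl Claisen-type [3,3]-sigmatropic rearrangement to an allene.

Read the left side with me. C4 carries a methoxy group and O7, and it is double-bonded to the methylene end C1. O7 leads on to the methylene carbon C9, and C9 is joined to the alkyne carbon C5, which is triple-bonded to C8. C8 bears a phenyl ring with a chlorine in the meta position. What changes on the right? C1-C8 forms and O7-C9 breaks. C4-O7 rises to a double bond, and C1-C4 drops to a single bond. C9-C5 rises to a double bond, and C5-C8 goes from triple to double. That leaves an ester group at C4 and an allene running from C9 through C5 to C8. The reacting atoms form a ring of six: C1, C4, O7, C9, C5 and C8.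

What would you reason from this? The forecaster reasoned that the lone pair of the methoxy group would push density toward C1. It argued that this should ease the new carbonyl at C4 and bring the barrier down. It thought that the cost of turning an alkyne into a less stable allene would push the barrier back up. The aryl group on C8 was expected to help that end as the new bond came in. The forecaster concluded that these effects would strike a balance in the barrier. The forecaster pictured O7-C9 as stretched at the transition state and C1-C8 as still long. It expected a central transition state.

Now to the calculation, which locates a saddle point with a single imaginary frequency of 508i cm-1, and the path runs in one stage. How high is the climb? A word on the energies: what follows is enthalpy at ωB97M-V/def2-TZVP on geometries from B3LYP-D3(BJ)/def2-SVP in the gas phase, with each barrier counted from the minimum at the reactant end of the path, wherever nothing else is named. With the saddle point and the minima on both sides kept as optimised at B3LYP-D3(BJ)/def2-SVP, the barrier in enthalpy above the minimum at the reactant end of the path in the gas phase comes to 16.8 kcal/mol at B3LYP-D3(BJ)/def2-SVP, 16.3 kcal/mol at B3LYP-D3(BJ)/def2-TZVP, 23.3 kcal/mol at M06-2X/def2-TZVP, 21.0 kcal/mol at ωB97X-D/6-311+G(d,p) and 21.5 kcal/mol at ωB97M-V/def2-TZVP. The blind forecast of 26.0 kcal/mol for the barrier in enthalpy above the minimum at the reactant end of the path at ωB97M-V/def2-TZVP//B3LYP-D3(BJ)/def2-SVP in the gas phase came out 4.5 kcal/mol too high. Beyond the saddle point the step closes with a reaction energy that comes to -40.6 kcal/mol in enthalpy between the minima at the two ends of the path at ωB97M-V/def2-TZVP//B3LYP-D3(BJ)/def2-SVP in the gas phase. What does a continuum solvent do to that barrier? The barrier, counted from the reactant at its lowest located minimum, moves by 0.6 kcal/mol on the way from the gas phase into the SMD (solvation model based on density) continuum model of acetonitrile, at B3LYP-D3(BJ)/def2-SVP, in electronic energy: the two values count as about the same. The barrier, counted from the reactant at its lowest located minimum, moves by 0.4 kcal/mol on the way from the gas phase into the SMD (solvation model based on density) continuum model of toluene, at B3LYP-D3(BJ)/def2-SVP, in electronic energy: the two values count as about the same.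

Turn to the geometry. The bond that breaks starts with O7-C9 measuring 1.43 Å at the reactant end of the path. The optimised saddle point has O7-C9 measuring 1.76 Å at the transition state. The forecast of 2.00 Å for O7-C9 came out 0.24 Å too long. What about the new bond? It finishes with C1-C8 measuring 1.53 Å at the product end of the path, and the optimised saddle point has C1-C8 measuring 2.31 Å at the transition state. The forecast of 2.25 Å for C1-C8 came out 0.06 Å too short, which counts as a hit. Look next at the motion across the barrier: C1-C8 makes up 39% of the stretching of the two forming and breaking bonds in the imaginary mode, and O7-C9 makes up 61% of the stretching of the two forming and breaking bonds in the imaginary mode.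

How far have the bonds come? For that question, the charges are IAO charges and the bond orders are of Wiberg's kind, in the IAO basis, at B3LYP-D3(BJ)/def2-SVP. The two bonds drawn as forming and breaking show C1-C8 with a bond order of 0.28 at the transition state and O7-C9 with a bond order of 0.55. Around the ring you find C4-O7 with a bond order of 1.29, C9-C5 with a bond order of 1.33 and C1-C4 with a bond order of 1.47. The alkyne carbons show C5-C8 with a bond order of 2.37. Put those into progress: C1-C8 has made 28% of its change in bond order, and O7-C9 has made 41% of its change in bond order. On average the two forming and breaking bonds stand at 35% of their change in bond order, and the calculation gives a synchronicity of 0.82 at the transition state. The blind forecast that the transition state would be central does not hold: this is an early transition state.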